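`COC(=O)[N:1]=[N+:7]=[N-:6].C1COC(C[C:4]#[CH:5])O1`

The ester group sits on N1 of the azide, whose central nitrogen is N7 and whose terminal nitrogen is N6; the alkyne ends in C5, which bears hydrogen, and its other carbon, C4, bears a methylene group leading to a five-membered ring with two oxygens. As drawn, the reaction is `COC(=O)[N:1]=[N+:7]=[N-:6].C1COC(C[C:4]#[CH:5])O1>>COC(=O)[n:1]1[n:7][n:6][cH:5][c:4]1CC1OCCO1`. As drawn, from left to right, this step is a 1,3-dipolar cycloaddition of an azide to an alkyne. The drawing shows two new bonds, N1-C4 and N6-C5. The product carries a new five-membered ring of three nitrogens and two carbons, and the ester group and the side chain stand on neighbouring ring atoms.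

The forecaster reasoned that the ester group would withdraw electron density and make the azide more electrophilic than a simple alkyl azide. The forecaster judged the alkyl-like side chain to leave the alkyne electron-neutral. The forecaster expected the ester group beside the side chain to cost some energy and partly offset that activation. The forecaster reasoned that the step would trade a pi bond of the triple bond and the weak central pi character of the azide for two new sigma bonds and a ring. The forecaster judged the step strongly downhill. The forecaster expected partial loss of the conjugation between ester group and azide to trim the gain slightly.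

Unless something else is named, an energy here is an electronic energy at ωB97M-V/def2-TZVP on geometries from B3LYP-D3(BJ)/def2-SVP in the gas phase and a barrier is counted from the separated molecules. The calculation gives a 19.1 kcal/mol barrier at ωB97M-V/def2-TZVP//B3LYP-D3(BJ)/def2-SVP in the gas phase, in electronic energy, above the separated molecules. The blind forecast of 24.0 kcal/mol for the barrier in electronic energy above the separated molecules at ωB97M-V/def2-TZVP//B3LYP-D3(BJ)/def2-SVP in the gas phase turned out 4.9 kcal/mol too high.

Zero-point energy is the next term, and with it the saddle point stands at a 19.9 kcal/mol barrier at ωB97M-V/def2-TZVP//B3LYP-D3(BJ)/def2-SVP in the gas phase, in electronic energy with zero-point energy, above the separated molecules. The enthalpy of activation is the enthalpy difference between the saddle point and the separated molecules, and it takes in zero-point and thermal energy on top of the electronic energy. This kind of energy yields a 19.5 kcal/mol barrier at ωB97M-V/def2-TZVP//B3LYP-D3(BJ)/def2-SVP in the gas phase, in enthalpy, above the separated molecules. The harmonic free energy comes to a 32.9 kcal/mol barrier at ωB97M-V/def2-TZVP//B3LYP-D3(BJ)/def2-SVP in the gas phase, in free energy (harmonic, 1 atm), above the separated molecules. Grimme's treatment of the low modes gives way to a 33.8 kcal/mol barrier at ωB97M-V/def2-TZVP//B3LYP-D3(BJ)/def2-SVP in the gas phase, in free energy (low modes after Grimme, 1 atm), above the separated molecules. Its counterpart at the other standard state is a 31.9 kcal/mol barrier at ωB97M-V/def2-TZVP//B3LYP-D3(BJ)/def2-SVP in the gas phase, in free energy (low modes after Grimme, 1 M), above the separated molecules. The harmonic treatment at that standard state has a 31.0 kcal/mol barrier at ωB97M-V/def2-TZVP//B3LYP-D3(BJ)/def2-SVP in the gas phase, in free energy (harmonic, 1 M), above the separated molecules.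

The geometries can stay while the method varies: with the saddle point and the minima on both sides kept as optimised at B3LYP-D3(BJ)/def2-SVP, the barrier in electronic energy above the separated molecules in the gas phase comes to 10.8 kcal/mol at B3LYP-D3(BJ)/def2-SVP, 9.3 kcal/mol at B3LYP-D3(BJ)/6-31G(d), 16.4 kcal/mol at PBE0-D3(BJ)/def2-TZVP and 19.1 kcal/mol at ωB97M-V/def2-TZVP. Against the geometry's own level, from B3LYP-D3(BJ)/def2-SVP to B3LYP-D3(BJ)/6-31G(d)//B3LYP-D3(BJ)/def2-SVP the barrier, counted from the separated molecules, falls by 1.5 kcal/mol; both barriers are in electronic energy in the gas phase. In the same comparison, from B3LYP-D3(BJ)/def2-SVP to PBE0-D3(BJ)/def2-TZVP//B3LYP-D3(BJ)/def2-SVP the barrier, counted from the separated molecules, rises by 5.6 kcal/mol; both barriers are in electronic energy in the gas phase.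

Continuum solvent comes last. Going from the gas phase to a conductor-like polarizable continuum model of acetonitrile at B3LYP-D3(BJ)/def2-SVP, in electronic energy, raises the barrier, counted from the separated molecules, by 3.6 kcal/mol. Likewise, going from the gas phase to the SMD (solvation model based on density) continuum model of acetonitrile at B3LYP-D3(BJ)/def2-SVP, in electronic energy, raises the barrier, counted from the separated molecules, by 2.6 kcal/mol. For the third model, going from the gas phase to a conductor-like polarizable continuum model of toluene at B3LYP-D3(BJ)/def2-SVP, in electronic energy, raises the barrier, counted from the separated molecules, by 2.1 kcal/mol.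

The step has a -61.3 kcal/mol reaction energy at ωB97M-V/def2-TZVP//B3LYP-D3(BJ)/def2-SVP in the gas phase, in electronic energy, between the minima at the two ends of the path. The path also shows a -59.8 kcal/mol reaction energy at B3LYP-D3(BJ)/def2-SVP in the gas phase, in electronic energy, between the minima at the two ends of the path. The calculation reaches a -67.9 kcal/mol reaction energy at ωB97M-V/def2-TZVP//B3LYP-D3(BJ)/def2-SVP in the gas phase, in electronic energy, between the separate, relaxed molecules of the two sides. The blind forecast of -63.0 kcal/mol for the reaction energy in electronic energy between the separate, relaxed molecules of the two sides at ωB97M-V/def2-TZVP//B3LYP-D3(BJ)/def2-SVP in the gas phase turned out 4.9 kcal/mol too high.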